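`C[Si](C)(C)[C:7]1=[C:8](C)[N:5](C)[C:3](=[O:2])[C:9]1=O>>C[Si](C)(C)[C:7](/[C:8](C)=[N:5]/C)=[C:9]=O.[C-:3]#[O+:2]` and `CC(=O)[C:7]1=[C:8](C)[N:5](C)[C:3](=[O:2])[C:9]1=[O:1]>>CC(=O)[C:7](/[C:8](C)=[N:5]/C)=[C:9]=[O:1].[C-:3]#[O+:2]`

One class holds both reactions shown: taken from left to right as drawn, either one is a loss of carbon monoxide from a pyrrole-2,3-dione to an imidoylketene.

The single change between the two structures is the group on C7: a trimethylsilyl group in the trimethylsilyl member, an acetyl group in the acetyl member. On the left-hand side of each reaction stands a five-membered ring with one nitrogen atom and two neighbouring carbonyl groups. On the right-hand side stand two molecules, an open-chain imidoylketene and carbon monoxide. In both members, N5-C3 and C3-C9 break, and C3 leaves the ring with O2 as the carbon monoxide. The right-hand side joins no pair of atoms that is unjoined on the left-hand side. N5-C8 rises to a double bond, C9-C7 rises to a double bond, and C7-C8 drops to a single bond. C3-O2, drawn double on the left-hand side, is drawn triple on the right-hand side. The changed group stands on C7, an atom whose own bonds change through C7-C8 and C9-C7. C7 holds neither of the two bonds that break: it is next to C9, one end of C3-C9, and C8 lies between it and N5. On the right-hand side, C7 is the ketene carbon that bears the group and is joined to the imine carbon C8.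

A reaction energy is, for both members, the difference between the separate, relaxed molecules of the two sides, left-hand side subtracted from right-hand side; structures are not part of the comparison: reactants and products are those optimised at B3LYP-D3(BJ)/def2-SVP for both levels; lower means further towards the negative; at 1.0 kcal/mol or less apart, two reaction energies are too close to call; only the level changes; the reaction energies stay electronic and in the gas phase.

The reaction energies at B3LYP/def2-SVP are 31.5 kcal/mol (the trimethylsilyl member) and 40.9 kcal/mol (the acetyl member): the trimethylsilyl member is lower in reaction energy by 9.4 kcal/mol.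

The trimethylsilyl member has a reaction energy of 35.3 kcal/mol at B3LYP-D3(BJ)/def2-SVP, the acetyl member one of 45.1 kcal/mol: the trimethylsilyl member is lower in reaction energy by 9.8 kcal/mol.

Subtracting the trimethylsilyl member's reaction energy from the acetyl member's gives the energy of a formal exchange: the acetyl member's reaction forwards, the trimethylsilyl member's backwards.

The shifts from B3LYP/def2-SVP to B3LYP-D3(BJ)/def2-SVP are +3.8 kcal/mol (the trimethylsilyl member) and +4.2 kcal/mol (the acetyl member); the difference was +9.4 kcal/mol and becomes +9.8 kcal/mol: a change of 0.4 kcal/mol.

Within the class (202 counted pairs from 139 reactions), by size, reaction energies shift by 3.9 kcal/mol in the median and differences change by 0.1 kcal/mol; eight in ten differences change by no more than 0.3 kcal/mol; of 155 pairs with a lower member at B3LYP/def2-SVP, that member is still the lower at B3LYP-D3(BJ)/def2-SVP in 148, the other one in none, and the call is too close in 7; this pair was itself counted.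

If a further pair from the class is to be judged, take the difference as it stands at B3LYP/def2-SVP and use that value at B3LYP-D3(BJ)/def2-SVP: eight pairs out of ten stay within 0.3 kcal/mol; of the 155 ranked pairs the ranking survives in 148; one reaction energy alone shifts by 3.9 kcal/mol in the median, at least double the 0.1 kcal/mol of a difference; agreement between the two settings is counted; the accuracy of either level is a separate matter.

For this pair the rule is off by 0.4 kcal/mol, a miss outside the 0.3 kcal/mol that covers eight pairs in ten; the trimethylsilyl member stays the lower member, at B3LYP/def2-SVP and at B3LYP-D3(BJ)/def2-SVP.

How often such an estimate holds was counted on some computed cases of the class; for further cases it may hold less often.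

B3LYP-D3(BJ)/def2-SVP puts the reaction energies too high: on the same geometries ωB97M-V/def2-TZVP gives +25.3 kcal/mol for the trimethylsilyl member and +34.0 kcal/mol for the acetyl member.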